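Two groups sit on the reacting atoms of `COCc1ccccc1-[c:2]1[n:7][n:6][n:4](C)[n:9]1`: C2 carries a benzene ring, and N4 carries a methyl group. The benzene ring bears a methoxymethyl group on the carbon next to the one bonded to C2. The reacting atoms themselves make up a five-membered ring of one carbon and four nitrogens, running C2, N7, N6, N4, N9 and back to C2. The step as drawn is `COCc1ccccc1-[c:2]1[n:7][n:6][n:4](C)[n:9]1>>COCc1ccccc1[C:2]#[N+:9][N-:4]C.[N:7]#[N:6]`. The step drawn here, read from left to right, is a loss of dinitrogen from a 2-substituted tetrazole to a nitrile imine. The left side holds one molecule, which carries no formal charges. The right side holds two molecules. Two bonds break, C2-N7 and N4-N6, and each of them is a bond of the ring. No bond forms between atoms that were unbonded in the reactant. The two breaks cut the ring into a part of three atoms and a part of two atoms. The part of three atoms is the open chain of C2, N9 and N4 in `C[N-:4][N+:9]#[C:2]c1ccccc1COC`, where N9 bears a formal positive charge and N4 a formal negative charge, and the molecule as a whole is neutral. The part of two atoms is `[N:7]#[N:6]`, made of N7 and N6 alone, with no formal charge. In the product drawing C2-N9 is a triple bond, and N6-N7 is a triple bond as well; in the reactant drawing both are bonds of the ring. Throughout this class one molecule becomes two; geometries, harmonic frequencies and energies are all computed at B3LYP-D3(BJ)/def2-SVP in the gas phase; both reaction energies are differences between the separate, relaxed molecules of the two sides, product side less reactant side. For this step the calculation gives a reaction energy of 25.4 kcal/mol in electronic energy and of 20.4 kcal/mol with zero-point energy: its correction is -5.0 kcal/mol. Zero-point energy is what vibrations hold even at absolute zero; two molecules made from one have fewer vibrations together than the one had. Across all classes, over 8,144 computed steps in which one molecule becomes two (none larger than 24 non-hydrogen atoms), the middle one of the corrections is -3.8 kcal/mol; four in five stay between -5.0 kcal/mol and -2.4 kcal/mol; without a class to go by, the estimate is the electronic reaction energy less 3.8 kcal/mol, give or take 1.4 kcal/mol. -5.2 kcal/mol is the median correction of 274 counted steps of this one class; four in five of them lie from -5.4 kcal/mol to -4.8 kcal/mol; this step's own correction lies inside that range. For a further step of the class: take 5.2 kcal/mol off its electronic reaction energy to obtain the one with zero-point energy; margin 0.4 kcal/mol, as far as that range reaches from the median; the two margins come from how far the corrections scatter; the error of the level itself is in neither. For this step the coarser estimate is 21.6 kcal/mol, the computed value 20.4 kcal/mol: 1.2 kcal/mol away, inside the coarser rule's margin of 1.4 kcal/mol. With the class's median instead, 25.4 kcal/mol less 5.2 kcal/mol makes 20.2 kcal/mol, 0.2 kcal/mol away from the computed 20.4 kcal/mol, inside the class's margin of 0.4 kcal/mol; of the two the class's rule lands nearer.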